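What happens to the barrier of `CC(C)C[C@@:6]1(C)[CH:8]=[CH:7][CH2:4][S:2]1(=O)=O>>CC(C)C/[C:6](C)=[CH:8]/[CH:7]=[CH2:4].O=[S:2]=O` when the isobutyl group on C6 gives way to a 2-methoxyphenyl group, as in `COc1ccccc1[C@@]1(C)C=CCS1(=O)=O`?

Let us read the drawing slowly. The ring of the reactant has five members, one sulfur and four carbons, and the sulfur carries two oxygens. Going round it we meet S2, C6, C8, C7 and C4, and then S2 again. C6-S2 breaks and C4-S2 breaks, sulfur dioxide leaves, and the carbon chain remains as a diene. In that chain C6-C8 rises to a double bond, C7-C4 rises to a double bond, and C8-C7 drops to a single bond.

Now the change. It sits directly on C6, an atom that gives up a bond to S2, and C6 keeps its methyl group in both members. C4, the other carbon on S2, carries two hydrogens.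

Three things are open for us. How high is the barrier in each member? What goes on at C6-S2 and at C4-S2 in the transition state? Where does the step end?

We need a convention for the energies: energies are given in electronic energy at ωB97M-V/def2-TZVP//B3LYP-D3(BJ)/def2-SVP in the gas phase and a barrier is counted from the reactant at its lowest located minimum, unless something else is named. Now the barrier itself. From the isobutyl member to the 2-methoxyphenyl member the barrier in electronic energy above the reactant at its lowest located minimum at ωB97M-V/def2-TZVP//B3LYP-D3(BJ)/def2-SVP in the gas phase goes down by 3.9 kcal/mol, from 36.0 kcal/mol to 32.1 kcal/mol.

We turn to the two transition states, and we need words for their bonds: by bond order is meant the Wiberg bond order in the IAO basis, by charge the IAO charge, at B3LYP-D3(BJ)/def2-SVP. Where on the path do the two saddle points stand? The transition state is central in both members. The bond to ask about now is C6-S2, on the carbon that carries the change, and we hold it against C4-S2. At the transition state of the isobutyl member, C6-S2 is further along than C4-S2. Now the two members side by side at these carbons: the two members are about the same in the mean share of their change in bond order that the two breaking bonds have made, the charge on C6 and the charge on C4, all at the transition state.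

What about the sulfur, which stands in both breaking bonds? The calculation has a charge of 1.48 e on S2 at the transition state of the isobutyl member, beside a charge of 1.50 e on S2 at the transition state of the 2-methoxyphenyl member. And how evenly do the two bonds change? Here we have a synchronicity of 0.79 at the transition state of the isobutyl member, and then a synchronicity of 0.84 at the transition state of the 2-methoxyphenyl member.

Where does the step end? The reaction energy in electronic energy between the separate, relaxed molecules of the two sides at ωB97M-V/def2-TZVP//B3LYP-D3(BJ)/def2-SVP in the gas phase for the isobutyl member, 15.9 kcal/mol, and that for the 2-methoxyphenyl member, 15.4 kcal/mol, are about the same. Finally, we return to the barrier: the barrier in electronic energy above the reactant at its lowest located minimum at B3LYP-D3(BJ)/def2-SVP in the gas phase for the isobutyl member, 22.5 kcal/mol, is higher than that for the 2-methoxyphenyl member, 18.7 kcal/mol.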